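Given `CC(C)[C:5](/[CH:4]=[C:8](/C)[O:6][SiH:2](C)C)=[O:9]>>CC(C)/[C:5](=[CH:4]/[C:8](C)=[O:6])[O:9][SiH:2](C)C`, which bonds have to be made and which broken, and what sits at each reacting atom?

The bond to be made is O9-Si2, and the bond to be broken is O6-Si2. As drawn, from left to right, this step is a 1,5-shift of a silyl group between the two oxygens of a silyl enol ether of a 1,3-dicarbonyl compound. The reactant is a silyl enol ether on its methyl side. O6 carries the silyl group and is singly bonded to C8, and C8 bears a methyl group and is joined by a double bond to C4. C4 bears one hydrogen and is singly bonded to C5, a ketone carbon that holds O9 by a double bond and bears an isopropyl group. Si2 bears one hydrogen and two methyl groups. The product is an isomer of the reactant, a silyl enol ether on its isopropyl side, and its ketone carbon is C8. Between the two structures, C8-O6 rises to a double bond and O9-C5 drops to a single bond. Along the carbon chain, C5-C4 rises to a double bond and C4-C8 drops to a single bond.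

All barriers rest on electronic energies from B3LYP-D3(BJ)/def2-SVP; barriers are heights above the reactant at its lowest located minimum; the geometries are those optimised in the gas phase, and a solvent model enters by single-point energies on them. From a conductor-like polarizable continuum model of acetonitrile to the SMD (solvation model based on density) continuum model of acetonitrile this step's barrier goes from 5.4 kcal/mol to 5.2 kcal/mol; that makes a shift of -0.2 kcal/mol. Across the 171 steps counted in this class, the shifts centre on a median of -0.2 kcal/mol, with eight of ten inside -0.3 kcal/mol to -0.2 kcal/mol; this step is one of the counted; it lies at the upper edge of that span. Where a further step of this class comes in, take 0.2 kcal/mol off the value in the conductor-like model of acetonitrile, and the result estimates that step's barrier in the SMD model of acetonitrile; the margin that goes with the estimate is 0.1 kcal/mol, the span's greatest distance from the median; the margin is as wide as the shift scatters in the class and says nothing of a model's accuracy. For the step at hand, 5.4 kcal/mol less 0.2 kcal/mol gives 5.2 kcal/mol, the very value computed in the SMD model of acetonitrile, to the tenth; with nothing taken off the gap would be 0.2 kcal/mol.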